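Take the structures in front of you and begin with what sits on the reacting atoms. Here is the step as drawn: `CC(C)/[CH:2]=[S+:4]/[O-:6].C=CC[CH:8]=[CH2:3]>>C=CC[C@H:8]1[O:6][S:4][C@@H:2](C(C)C)[CH2:3]1`. On the left you have `CC(C)/[CH:2]=[S+:4]/[O-:6]`: C2 carries an isopropyl group and one hydrogen and is joined by a double bond to S4, and S4 in turn carries O6. Beside it you have `C=CC[CH:8]=[CH2:3]`: C3 is a methylene end, joined by a double bond to C8, and C8 carries one hydrogen and the allyl group. That allyl group holds a carbon-carbon double bond of its own, and you will find it untouched on the right of the arrow, in `C=CC[C@@H]1C[C@H](C(C)C)SO1`. The step drawn here, read from left to right, is a 1,3-dipolar cycloaddition of a sulfine (a thiocarbonyl oxide) to an alkene. This sulfine has two forms, and this step starts from the one with the larger group on carbon across from the oxygen; its barrier and reaction energy count from that form alone.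

Now read off the bonds. C2-C3 forms and O6-C8 forms. The product holds a ring of five atoms: C2, C3, C8, O6 and S4. C2-S4 drops to a single bond, and C3-C8 drops to a single bond. S4-O6 is drawn as a single bond on both sides of the arrow. In that ring you see the isopropyl group on C2 and the allyl group on C8, with C3 between those two carbons and with S4 and O6 making up the other side.

We can follow the path now, and you need two conventions for reading it. Unless the sentence names something else, read every energy as electronic energy at B3LYP-D3(BJ)/def2-SVP in the gas phase and every barrier as measured from the complex of the two partners. Charges are IAO charges and bond orders are Wiberg bond orders in the IAO basis. Along the path the bonds change in one stage. Keep your eye on two pairs of atoms, C2 with C3 and O6 with C8. 26% into the stretch of the path in which the bonds change, the electronic energy at B3LYP-D3(BJ)/def2-SVP in the gas phase stands at 11.7 kcal/mol above the complex of the two partners; C2-C3 is 2.43 Å long (bond order 0.18), O6-C8 is 2.51 Å long (0.12).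

Where does the transition state lie? The transition state lies at 44% of the stretch of the path in which the bonds change. How high does it stand? The climb comes out as a barrier of 14.6 kcal/mol above the complex of the two partners, in electronic energy at B3LYP-D3(BJ)/def2-SVP in the gas phase. Beside it stands a barrier of 22.3 kcal/mol above the complex of the two partners, in electronic energy at ωB97M-V/def2-TZVP//B3LYP-D3(BJ)/def2-SVP in the gas phase. How far have the bonds come there? Judged by how far the bond changes have come at the transition state, 34% on average (under 40% early, over 60% late), the transition state is early; the per cent of the stretch says where it lies on the way, which is another measure.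

How long are C2-C3 and O6-C8 near the close of that stretch? 97% into the stretch of the path in which the bonds change, the electronic energy at B3LYP-D3(BJ)/def2-SVP in the gas phase stands at 25.1 kcal/mol below the complex of the two partners; C2-C3 is 1.58 Å long (bond order 0.98), O6-C8 is 1.66 Å long (0.85). From the point at 97% of that stretch the energy has 13.8 kcal/mol yet to fall to the minimum at the product end of the path. For the step as a whole, the calculation gives a -38.9 kcal/mol reaction energy between the minima at the two ends of the path, in electronic energy at B3LYP-D3(BJ)/def2-SVP in the gas phase. A basis as small as def2-SVP describes oxidised sulfur poorly. With the geometries unchanged, a better level, ωB97M-V/def2-TZVP, gives this step a reaction energy of -32.9 kcal/mol.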